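In `CC[C:2]#[N+:5][CH2-:8].C/[CH:9]=[CH:6]/C1OCCO1>>CC[C:2]1=[N:5][CH2:8][C@H:6](C2OCCO2)[C@H:9]1C`, the left-hand molecule has an ethyl group on C2, a formally positive N5 next to it and a methylene end, C8, with the formal negative charge. The alkene has a methyl group on C9 and a dioxolane ring on C6. Which atoms meet? The drawing pairs them. C2-C9 forms, joining the carbon that bears the ethyl group to the carbon that bears the methyl group. C8-C6 forms, joining the methylene end to the carbon that bears the dioxolane ring. C9-C6 drops to a single bond, the triple bond between C2 and N5 is drawn as a double bond on the right, and a ring closes through C2, N5, C8, C6 and C9. The ethyl group, the methyl group and the dioxolane ring all stay in place as substituents of that ring.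

As drawn, from left to right, this step is a 1,3-dipolar cycloaddition of a nitrile ylide to an alkene.

The saddle point and the minima on both sides were optimised at B3LYP-D3(BJ)/def2-SVP; each other level is a single point on those same geometries. How high does the barrier come out, level by level? What reaction energy goes with each level? And how far does each single point stand from the optimising level? Energies are given in electronic energy at B3LYP-D3(BJ)/def2-SVP in the gas phase and a barrier is counted from the separated molecules, unless something else is named. For the barrier, the calculation arrives at a barrier that comes to 2.6 kcal/mol above the separated molecules, in electronic energy at B3LYP-D3(BJ)/def2-SVP in the gas phase.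

Now the single points, one after another. The first of them yields a barrier that comes to 8.3 kcal/mol above the separated molecules, in electronic energy at B3LYP/6-31G(d)//B3LYP-D3(BJ)/def2-SVP in the gas phase. The second yields a barrier that comes to 1.6 kcal/mol above the separated molecules, in electronic energy at B3LYP-D3(BJ)/6-31G(d)//B3LYP-D3(BJ)/def2-SVP in the gas phase. Beside it stands a barrier that comes to 9.0 kcal/mol above the complex of the two partners, in electronic energy at B3LYP-D3(BJ)/6-31G(d)//B3LYP-D3(BJ)/def2-SVP in the gas phase. One caution: in a basis of this size each partner borrows the other's basis functions once the two are close, which lowers the complex and the transition state by a few kcal/mol against the separated molecules (basis-set superposition). Two levels remain. The third single point yields a barrier that comes to 4.9 kcal/mol above the separated molecules, in electronic energy at M06-2X/6-311+G(d,p)//B3LYP-D3(BJ)/def2-SVP in the gas phase. The fourth yields a barrier that comes to 3.1 kcal/mol above the separated molecules, in electronic energy at PBE0-D3(BJ)/def2-TZVP//B3LYP-D3(BJ)/def2-SVP in the gas phase.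

Now the two ends of the step, in the same order of levels. The optimising level assigns the step a reaction energy of -74.2 kcal/mol between the separate, relaxed molecules of the two sides, in electronic energy at B3LYP-D3(BJ)/def2-SVP in the gas phase. The first two single points assign it a reaction energy of -68.2 kcal/mol between the separate, relaxed molecules of the two sides, in electronic energy at B3LYP/6-31G(d)//B3LYP-D3(BJ)/def2-SVP in the gas phase and a reaction energy of -76.2 kcal/mol between the separate, relaxed molecules of the two sides, in electronic energy at B3LYP-D3(BJ)/6-31G(d)//B3LYP-D3(BJ)/def2-SVP in the gas phase. The remaining two assign it a reaction energy of -78.3 kcal/mol between the separate, relaxed molecules of the two sides, in electronic energy at M06-2X/6-311+G(d,p)//B3LYP-D3(BJ)/def2-SVP in the gas phase and a reaction energy of -79.4 kcal/mol between the separate, relaxed molecules of the two sides, in electronic energy at PBE0-D3(BJ)/def2-TZVP//B3LYP-D3(BJ)/def2-SVP in the gas phase.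

How far does each single-point barrier stand from the value at the optimising level? Taken in the same order, going from B3LYP-D3(BJ)/def2-SVP to B3LYP/6-31G(d)//B3LYP-D3(BJ)/def2-SVP, in electronic energy in the gas phase, raises the barrier, counted from the separated molecules, by 5.7 kcal/mol. Next, going from B3LYP-D3(BJ)/def2-SVP to B3LYP-D3(BJ)/6-31G(d)//B3LYP-D3(BJ)/def2-SVP, in electronic energy in the gas phase, moves the barrier, counted from the separated molecules, by 1.0 kcal/mol: the two values count as about the same. For the third single point, going from B3LYP-D3(BJ)/def2-SVP to M06-2X/6-311+G(d,p)//B3LYP-D3(BJ)/def2-SVP, in electronic energy in the gas phase, raises the barrier, counted from the separated molecules, by 2.3 kcal/mol. And for the fourth, going from B3LYP-D3(BJ)/def2-SVP to PBE0-D3(BJ)/def2-TZVP//B3LYP-D3(BJ)/def2-SVP, in electronic energy in the gas phase, moves the barrier, counted from the separated molecules, by 0.5 kcal/mol: the two values count as about the same.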